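How high is the barrier of the step `Cl[C:4]1=[CH:7]C[CH:2]=[CH:6]1.COC(=O)[C:8](OC(C)=O)=[CH2:9]>>COC(=O)[C@:8]1(OC(C)=O)[C@H:7]2C[C@H:2]([CH:6]=[C:4]2Cl)[CH2:9]1`, and on which kind of energy and which starting point does that height depend?

In the five-membered ring on the left, C4 carries the chlorine and stands next to C7, one end of the diene unit. C6 carries only hydrogen and stands next to C2, the other end. C7 and C2 are both bonded to the ring methylene. In the second molecule, C8 carries both the methoxycarbonyl group and the acetoxy group, and C9 is a methylene end. The new bonds are C7-C8 and C2-C9. C8-C9 drops to a single bond, C7-C4 and C6-C2 drop to single bonds, and C4-C6 rises to a double bond. The step drawn here, read from left to right, is a Diels-Alder reaction. In the calculated transition state the reacting atoms form a ring of six atoms, and its shape is endo, with the C=O of the methoxycarbonyl group s-cis to the reacting C8-C9 double bond.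

How high, then, is the saddle point? For this count, unless something else is named, an energy here is an electronic energy at ωB97M-V/def2-TZVP on geometries from B3LYP-D3(BJ)/def2-SVP in the gas phase and a barrier is counted from the separated molecules. The saddle point carries a 17.8 kcal/mol barrier above the separated molecules, in electronic energy at ωB97M-V/def2-TZVP//B3LYP-D3(BJ)/def2-SVP in the gas phase.

What happens to that height as the kind of energy changes? With zero-point energy the step has a 19.5 kcal/mol barrier above the separated molecules, in electronic energy with zero-point energy at ωB97M-V/def2-TZVP//B3LYP-D3(BJ)/def2-SVP in the gas phase. Enthalpy brings an 18.9 kcal/mol barrier above the separated molecules, in enthalpy at ωB97M-V/def2-TZVP//B3LYP-D3(BJ)/def2-SVP in the gas phase. The free energy of activation is the free-energy difference between the saddle point and the starting state, the quantity that enters the rate constant of the step. Here the calculation arrives at a 33.2 kcal/mol barrier above the separated molecules, in free energy (harmonic, 1 atm) at ωB97M-V/def2-TZVP//B3LYP-D3(BJ)/def2-SVP in the gas phase. The treatment of the low modes is the next choice, and it yields a 33.9 kcal/mol barrier above the separated molecules, in free energy (low modes after Grimme, 1 atm) at ωB97M-V/def2-TZVP//B3LYP-D3(BJ)/def2-SVP in the gas phase. The standard state comes after that. One treatment of the modes now stands at a 31.3 kcal/mol barrier above the separated molecules, in free energy (harmonic, 1 M) at ωB97M-V/def2-TZVP//B3LYP-D3(BJ)/def2-SVP in the gas phase. The other stands at a 32.0 kcal/mol barrier above the separated molecules, in free energy (low modes after Grimme, 1 M) at ωB97M-V/def2-TZVP//B3LYP-D3(BJ)/def2-SVP in the gas phase.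

From where is the barrier counted? The second zero is the complex that the two partners form. From this zero, the step has a 23.4 kcal/mol barrier above the complex of the two partners, in electronic energy at ωB97M-V/def2-TZVP//B3LYP-D3(BJ)/def2-SVP in the gas phase. In free energy it has a 26.3 kcal/mol barrier above the complex of the two partners, in free energy (harmonic, 1 atm) at ωB97M-V/def2-TZVP//B3LYP-D3(BJ)/def2-SVP in the gas phase. How far apart do the two zeros lie? Counted from the complex of the two partners the barrier in electronic energy at B3LYP-D3(BJ)/def2-SVP in the gas phase is 9.9 kcal/mol higher than counted from the separated molecules. The depth of the complex is no sharp number here: in a double-zeta basis close partners borrow each other's basis functions, and that lowers both the complex and the transition state by a few kcal/mol against the separated molecules.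

Where does the step lead? The path ends with a -15.4 kcal/mol reaction energy between the minima at the two ends of the path, in electronic energy at B3LYP-D3(BJ)/def2-SVP in the gas phase. The same path carries a -20.5 kcal/mol reaction energy between the minima at the two ends of the path, in electronic energy at ωB97M-V/def2-TZVP//B3LYP-D3(BJ)/def2-SVP in the gas phase.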